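`CC(=O)N(C)[C:4](=[CH2:8])[CH2:1][N+:3](C)(C)[O-:2]`

Look for the bonds that have to be made and broken, C8-O2 and C1-N3, in this reaction: `CC(=O)N(C)[C:4](=[CH2:8])[CH2:1][N+:3](C)(C)[O-:2]>>CC(=O)N(C)[C:4]([CH2:8][O:2][N:3](C)C)=[CH2:1]`. As drawn, from left to right, this step is a [2,3]-Meisenheimer rearrangement of an allylic amine oxide. What is the reactant? Start at N3, which bears two methyl groups, O2 and the methylene carbon C1, and carries the formal positive charge. O2 carries the formal negative charge and has N3 as its one bonded neighbour. C1 is joined to C4, and C4 holds the terminal methylene carbon C8 by a double bond. The third substituent on C4 is a nitrogen with a methyl group and an acetyl group. Now read the reacting atoms as a chain: O2, N3, C1, C4, C8. What happens at its two ends? C8-O2 forms and C1-N3 breaks. In the same step, C4-C1 rises to a double bond and C8-C4 drops to a single bond. And the product? It has no formal charges: C8 now bears O2, which links it to N3, and C1 is the new terminal methylene carbon on C4. The two barriers told here count from the reactant at its lowest located minimum; in this class one molecule passes through the saddle point; all at B3LYP-D3(BJ)/def2-SVP in the gas phase, the geometries and harmonic frequencies too. A barrier with zero-point energy is the electronic barrier plus the change in the energy that vibrations retain at absolute zero. The electronic barrier of this step, 13.4 kcal/mol, becomes 11.3 kcal/mol with zero-point energy: the correction amounts to -2.1 kcal/mol. With 91 of the class's steps counted the median correction is -1.5 kcal/mol; four in five range from -1.9 kcal/mol to -0.9 kcal/mol; the step told here lies under that range. Taking 1.5 kcal/mol off the electronic barrier of each of these steps gave the one with zero-point energy to within 0.6 kcal/mol in at least four cases in five: the margin to keep. What the median correction gives here, 11.9 kcal/mol, misses the computed 11.3 kcal/mol by 0.6 kcal/mol: inside the margin; the margin is the longer of that range's two sides from the median, so a step beyond the end nearer the median can still lie inside it. This step's electronic barrier is better taken from ωB97M-V/def2-TZVP, which on the same geometries gives 24.0 kcal/mol.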